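The bonds that have to be made in `C/[N:2]=[N+:5](\C)[N-:3]C1CC1.C[C:1]#[CH:9]>>C[N:2]1[N:5](C)[N:3](C2CC2)[C:1](C)=[CH:9]1` are N2-C9 and N3-C1, and no bond has to be broken outright. The step drawn here, read from left to right, is a 1,3-dipolar cycloaddition of an azimine to an alkyne.

The azimine is an open chain of three nitrogen atoms, N2, N5 and N3. N2 stands at one end of the chain, carries a methyl group and is drawn with a double bond to N5. N5, the middle atom, carries a second methyl group and the formal positive charge, and a single bond links it to N3. N3, at the other end, carries the formal negative charge and a cyclopropyl group, whose three-membered ring is drawn intact on both sides of the arrow. The partner is propyne, a terminal alkyne: C1 bears a methyl group, C9 bears the hydrogen, and a triple bond joins them.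

The labels fix which end of one molecule meets which end of the other. The terminal carbon C9 is joined to N2, the nitrogen with the methyl group, and the methyl-bearing carbon C1 is joined to N3, the nitrogen with the cyclopropyl group. N2-N5 drops to a single bond, and C9-C1 drops to a double bond. N5-N3 is drawn as a single bond in the azimine and in the product alike. The product is a five-membered ring of three adjacent nitrogen atoms and two carbon atoms, with no formal charge on any atom, and each reacting atom keeps the substituent it bore in the reactants. The drawn structures give this connectivity and say nothing about the timing of the two new bonds.

Counted from the separated molecules; in this class two molecules meet at the saddle point; all at B3LYP-D3(BJ)/def2-SVP in the gas phase, the geometries and harmonic frequencies too. The energy that vibrations keep at absolute zero, the zero-point energy, differs between starting point and saddle point: that difference is added. This reaction's barrier: 13.2 kcal/mol in electronic energy, 14.4 kcal/mol with zero-point energy; the correction is +1.2 kcal/mol. In the 338 reactions counted for this class the median correction is +1.0 kcal/mol, four in five from +0.7 kcal/mol to +1.3 kcal/mol. A margin of 0.3 kcal/mol around the electronic barrier plus 1.0 kcal/mol took in at least four in five of these reactions: keep it for a further reaction. Here: 13.2 kcal/mol plus 1.0 kcal/mol makes 14.2 kcal/mol, against 14.4 kcal/mol computed: 0.2 kcal/mol apart, inside the margin.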